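`[Rh+2:2]<-1<-2<-3<-4(<-[cH]5[cH]1[cH-]4[cH]2[cH]35)(<-[n:1]1c(-c2ccc3[nH]ccc3[cH:3]2)cc(C(N)=O)cc1)[O:4]C(=[O:5])C`

My organic partner is a pyridine bound to Rh2 through N1. It carries a carboxamide, and the carbon beside N1 carries an indole. Here is the step I have to read.

`[Rh+2:2]<-1<-2<-3<-4(<-[cH]5[cH]1[cH-]4[cH]2[cH]35)(<-[n:1]1c(-c2ccc3[nH]ccc3[cH:3]2)cc(C(N)=O)cc1)[O:4]C(=[O:5])C>>[Rh+2:2]<-1<-2<-3<-4<-5(<-[O:4]=C([OH:5])C)(<-[cH]6[cH]4[cH]1[cH-]2[cH]36)[c:3]1c(-c2cc(C(N)=O)cc[n:1]25)ccc2[nH]ccc12`

The step is a metalation of an aromatic carbon by rhodium, with the proton passed to a bound carboxylate. I note my source before anything else. The neural network potential OrbMol v2 produced both energies and geometries. Now I sort the atoms. C3 is the indole carbon beside the ring fusion, and it holds H3. In the drawing Rh2-C3 and H3-O5 form while C3-H3 breaks. In the starting complex Rh2 bears cyclopentadienyl and acetate. O4 is the acetate oxygen on the metal, and O5 is its outer oxygen. At the start C3 is within reach of Rh2, a contact that is not drawn. The whole holds one positive charge, with no counterion. In the end drawing a ring runs through Rh2, N1 and C3. Acetic acid sits on Rh2 through O4, and the former H3 sits on O5.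

The forecaster saw the kind of step, the drawing and a short note on the start, and no number. It took the metal for a trivalent rhodium cation under a bare cyclopentadienyl ring, poorer in electrons and less crowded than a permethylated ring, and it judged this a fairly strong electrophile toward the arene. It reasoned that with N1 already bound and C3 already touching Rh2, much of the cost of opening a site and twisting the biaryl had been paid, leaving a short proton shift to O5 within a compact cyclic arrangement. It thought the cationic charge and the well-placed acetate helped to keep the barrier modest, while C3, a hindered position beside the ring fusion, worked against it a little as the neighbouring indole hydrogen pressed on the metal fragment. For the end it pictured acetic acid held through its carbonyl oxygen, and it weighed a strong rhodium-aryl bond and a chelate against the lost rhodium-acetate and carbon-hydrogen bonds, landing near thermoneutral, perhaps slightly downhill. At the transition state it wanted the rhodium-carbon bond almost formed and the carbon-hydrogen bond clearly stretched, as in a fairly early proton transfer assisted by the metal.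

Now I turn to the calculation. The barrier starts from the form with a free carboxylate arm, not from the chelate. OrbMol v2 was fitted to ωB97M-V/def2-TZVPD, and a small network trained at this level on similar steps corrected its electronic energies. I start with the energies. Counting starts at the starting minimum, with gas-phase electronic energy. The step climbs over an activation barrier of 4.5 kcal/mol. A single starting conformer lies behind the barrier. The guess for the barrier, 11.0 kcal/mol, lay 6.5 kcal/mol too high. The second minimum sits 13.9 kcal/mol below the first. For the end minus the start the guess was -1.5 kcal/mol, 12.4 kcal/mol too high. The electronic energies hold no zero-point energy, while a hydrogen moves in this step.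

I move on to the atoms in motion. Rh2-C3 moves from 2.45 Å at the start to 2.18 Å at the saddle point and to 2.02 Å at the end. On Rh2-C3 at the transition state the forecaster gave 2.16 Å, which is 0.02 Å too short. C3-H3 moves from 1.09 Å at the start to 1.28 Å at the transition state. For C3-H3 in the transition state the guess was 1.33 Å, 0.05 Å too long. I follow the proton to its new home. H3-O5 passes from 1.38 Å at the transition state to 0.98 Å at the end. The angle C3-H3-O5 measures 169° at the saddle. I turn to the other partners of the metal. Rh2-N1 stands at 2.07 Å in the transition state, against 2.08 Å at the start and 2.07 Å at the end. At the saddle point Rh2-O4 stands at 2.07 Å; it is 2.03 Å at the start and 2.14 Å at the end. I finish with the angles at Rh2. The angle N1-Rh2-C3 is 77° at the saddle point and 79° at the end. The angle O4-Rh2-C3 measures 101° at the transition state.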